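The reaction joins two small molecules. In the ketene `C[C:1](Cl)=[C:6]=O`, C1 carries a methyl group and a chlorine atom and is doubly bonded to C6. C6 bears no further group and is doubly bonded to its oxygen atom as well. In the aldehyde `FC(F)[CH:9]=[O:3]`, C9 carries a hydrogen atom and a difluoromethyl group and is doubly bonded to O3. Of the four reacting atoms, C1 and C6 come from the ketene, and C9 and O3 come from the aldehyde.

The product `C[C@@:1]1(Cl)[C:6](=O)[O:3][C@@H:9]1C(F)F` holds a four-membered ring with one oxygen atom in it. In that ring, C1 is bonded to C6 and C9, and O3 is bonded to C6 and C9. The methyl group and the chlorine atom stay on C1, the hydrogen atom and the difluoromethyl group stay on C9, and the carbonyl oxygen on C6 stands outside the ring. In the drawing of the product, C1 and C9 are both stereocentres.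

Reading the two drawings against each other gives the bond changes. C1-C9 forms, and C6-O3 forms. C1-C6 drops to a single bond, and C9-O3 drops to a single bond. Each new bond links one atom of the ketene to one atom of the aldehyde.

The structures leave several questions open. Where along the path does the transition state lie, and how high is the barrier? Which of the two new bonds has come further at that point? In how many stages does the path run?

To follow the bonds, one measure is used throughout: by bond order is meant the Wiberg bond order in the IAO basis. For the energies, energies are given in electronic energy at B3LYP-D3(BJ)/def2-SVP in the gas phase, unless something else is named, and a barrier is counted from the complex of the two partners.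

The atoms to watch are C1 and C9 on one side and C6 and O3 on the other. In the calculation, at 1% of the stretch of the path in which the bonds change the electronic energy at B3LYP-D3(BJ)/def2-SVP in the gas phase is 15.3 kcal/mol above the complex of the two partners, with C1-C9 at 2.88 Å (bond order 0.02), C6-O3 at 2.18 Å (0.10).

The next place to look at is the top of the climb. The transition state lies at 29% of the stretch of the path in which the bonds change. Judged by how far the bond changes have come, the transition state is early. The calculation assigns this saddle point a 27.0 kcal/mol barrier in electronic energy above the complex of the two partners at B3LYP-D3(BJ)/def2-SVP in the gas phase. The same saddle point carries a 31.0 kcal/mol barrier in electronic energy above the complex of the two partners at ωB97M-V/def2-TZVP//B3LYP-D3(BJ)/def2-SVP in the gas phase.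

Which of the two new bonds has come further at this saddle point? At the transition state, C6-O3 is further along than C1-C9. And where on the stretch does each of the two reach its own mark? C6-O3 is half changed at 28% of the stretch of the path in which the bonds change, and C1-C9 is half changed at 48% of that stretch. How many stages does that make? The path runs in one stage.

The product end of the stretch is the place to look at next, with the same two distances and bond orders in view, as the four-membered ring of the product takes shape. Close to that end, at 98% of the stretch of the path in which the bonds change the electronic energy at B3LYP-D3(BJ)/def2-SVP in the gas phase is 6.9 kcal/mol below the complex of the two partners, with C1-C9 at 1.72 Å (bond order 0.89), C6-O3 at 1.37 Å (0.99).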